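`C[N:8]([C:4](c1cccc(C#N)c1)=[O:5])[SiH:2](C)C>>C/[N:8]=[C:4](\c1cccc(C#N)c1)[O:5][SiH:2](C)C`

`C[N:8]([C:4](C(F)F)=[O:5])[SiH:2](C)C>>C/[N:8]=[C:4](\C(F)F)[O:5][SiH:2](C)C`

One class holds both reactions shown: taken from left to right as drawn, either one is a 1,3-shift of a silyl group from nitrogen to oxygen.

Both reactions have the same core on each side: a silylated amide on the left-hand side and a silyl imidate on the right-hand side, with a methyl group on N8 and a dimethylsilyl group whose silicon is Si2. On the left-hand side of the 3-cyanophenyl member and of the difluoromethyl member alike, N8 carries Si2 and C4, and C4 is the carbonyl carbon, with O5 as its oxygen. The right-hand side has a bond that the left-hand side lacks, Si2-O5, and Si2-N8 is gone. Between the atoms of the amide unit, C4-O5 drops to a single bond and N8-C4 rises to a double bond.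

The changed group is the one on C4: a 3-cyanophenyl group in the 3-cyanophenyl member, a difluoromethyl group in the difluoromethyl member. C4 is itself an atom whose bonds change, so on either side the group stands directly on such an atom. In the difluoromethyl member, the carbon bonded to C4 carries the two fluorine atoms, which stand one atom away from C4. In the 3-cyanophenyl member, C4 is bonded to a carbon of the benzene ring, and the cyano group stands further off, at the position meta to that carbon.

A difference of 1.0 kcal/mol or less is too close to call; above that, the lower reaction energy is the more negative or less positive one; right-hand side less left-hand side, taken between the reactant and the product, each at its lowest located minimum: that is either member's reaction energy; the four numbers rest on the structures optimised in the gas phase; only the medium changes; the reaction energies stay electronic and at B3LYP-D3(BJ)/def2-SVP.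

The 3-cyanophenyl member's reaction energy in the gas phase amounts to 3.4 kcal/mol, the difluoromethyl member's to 4.5 kcal/mol: a difference of 1.1 kcal/mol, and the 3-cyanophenyl member lies lower.

In a conductor-like polarizable continuum model of toluene the 3-cyanophenyl member shows a reaction energy of 4.7 kcal/mol, the difluoromethyl member one of 5.7 kcal/mol; the two differ by 1.0 kcal/mol: too close to call.

The difference, the difluoromethyl member's reaction energy less the 3-cyanophenyl member's, is itself a reaction energy: that of a formal exchange, the difluoromethyl member's reaction run forwards and the 3-cyanophenyl member's run backwards.

On going from the gas phase to the conductor-like model of toluene the reaction energy of the 3-cyanophenyl member shifts by +1.3 kcal/mol, the one of the difluoromethyl member by +1.2 kcal/mol; with its sign, the difference is +1.1 kcal/mol before and +1.0 kcal/mol after the change, 0.1 kcal/mol apart.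

For this class the count runs over 216 pairs, which draw on 160 reactions: the median sizes are 1.1 kcal/mol for the shift of a reaction energy and 0.2 kcal/mol for the change of a difference; in eight pairs out of ten the change stays at 0.3 kcal/mol or less; a lower member can be named in the gas phase in 95 pairs: in the conductor-like model of toluene the same member is lower in 88, the other in none, and the call is too close in 7; this pair is part of that count.

In the case of one more pair from this class, the difference in the conductor-like model of toluene can be put equal to the one in the gas phase, a rule that is off by 0.3 kcal/mol or less eight times out of ten; the lower member stays the lower in 88 of 95 pairs that can be ranked; for a single reaction energy the median shift is 1.1 kcal/mol, two times the difference's 0.2 kcal/mol or more; what is measured is the change of medium, not the error of the continuum model.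

In this pair the difference changes by 0.1 kcal/mol, within the rule's 0.3 kcal/mol; the ranking that can be given in the gas phase, with the 3-cyanophenyl member lower, is too close to call in the conductor-like model of toluene.

How often such an estimate holds was counted on some computed cases of the class; for further cases it may hold less often.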